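Note to self on what "the barrier" means for this step. Here it is as drawn: `C[C:4](=[CH2:6])/[CH:7]=[CH:2]/Cl.CN(C)C(=O)[C:8]#[CH:3]>>CN(C)C(=O)[C:8]1=[CH:3][C@@H:2](Cl)[CH:7]=[C:4](C)[CH2:6]1`. On the first partner, `[CH2:6]=[C:4](C)/[CH:7]=[CH:2]/Cl`, C2 carries the chlorine, and C7 links C2 to C4. C4 carries the methyl group and is bonded to C6, a methylene end. On the second partner, `[CH:3]#[C:8]C(=O)N(C)C`, C8 carries the dimethylamide group and C3 carries one hydrogen. C6-C8 and C2-C3 form, so a ring of six atoms closes. In the product, C4-C7 and C8-C3 are drawn double, while C6-C4 and C7-C2 are drawn single.

As drawn, from left to right, this step is a Diels-Alder reaction with an alkyne as the dienophile.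

Turning an acyl group about its bond to the alkyne carbon can give more than one saddle point, and only one of them is given here, so its barrier is not shown to be the lowest; a check of eight reactions of amide, aldehyde, trifluoromethyl ketone and diester alkynes (b3lyp-d3bj with def2-svp, up to five starts each) found two to four, the two lowest about the same in height on six, close on two.

From the structures one would expect the dimethylamide group to lower the empty orbital of the alkyne. The forecaster reasoned that an amide is a weaker activator than an ester or an aldehyde. The methyl group was expected to help mildly, and the chlorine was expected to make the diene somewhat sluggish. The forecaster thought that reaching the s-cis conformation would cost a little. The linear alkyne was also expected to distort more than an alkene would. The forecaster concluded that the barrier would lie above that of an ester-bearing alkyne. For the energy of the whole step, the forecaster reasoned that trading two pi bonds for two sigma bonds would be strongly exothermic. It thought that an alkyne would go further downhill than an alkene.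

Now the height of the climb. Unless something else is named, an energy here is an electronic energy at ωB97M-V/def2-TZVP on geometries from B3LYP-D3(BJ)/def2-SVP in the gas phase and a barrier is counted from the separated molecules. For this saddle point the calculation gives a barrier that comes to 18.8 kcal/mol above the separated molecules, in electronic energy at ωB97M-V/def2-TZVP//B3LYP-D3(BJ)/def2-SVP in the gas phase. On that height, the blind forecast of 27.0 kcal/mol for the barrier in electronic energy above the separated molecules at ωB97M-V/def2-TZVP//B3LYP-D3(BJ)/def2-SVP in the gas phase proved 8.2 kcal/mol too high.

Same saddle point, other kinds of energy. The next entry is a barrier that comes to 19.4 kcal/mol above the separated molecules, in electronic energy with zero-point energy at ωB97M-V/def2-TZVP//B3LYP-D3(BJ)/def2-SVP in the gas phase. For the same step on the geometry's level, at B3LYP-D3(BJ)/def2-SVP in the gas phase, electronic energy with zero-point energy in place of electronic energy moves the barrier, counted from the separated molecules, by 0.6 kcal/mol: the two values count as about the same. Enthalpy stands at a barrier that comes to 19.1 kcal/mol above the separated molecules, in enthalpy at ωB97M-V/def2-TZVP//B3LYP-D3(BJ)/def2-SVP in the gas phase. Its companion at the geometry's level reads differently in form only: at B3LYP-D3(BJ)/def2-SVP in the gas phase, enthalpy in place of electronic energy moves the barrier, counted from the separated molecules, by 0.3 kcal/mol: the two values count as about the same.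

The free energy of activation is the gap in free energy between the saddle point and the separated molecules, the quantity a rate constant depends on. The harmonic treatment yields a barrier that comes to 31.9 kcal/mol above the separated molecules, in free energy (harmonic, 1 atm) at ωB97M-V/def2-TZVP//B3LYP-D3(BJ)/def2-SVP in the gas phase. Moving to the geometry's level, at B3LYP-D3(BJ)/def2-SVP in the gas phase, free energy (harmonic, 1 atm) in place of electronic energy raises the barrier, counted from the separated molecules, by 13.1 kcal/mol. Low modes handled after Grimme yield a barrier that comes to 33.1 kcal/mol above the separated molecules, in free energy (low modes after Grimme, 1 atm) at ωB97M-V/def2-TZVP//B3LYP-D3(BJ)/def2-SVP in the gas phase. That treatment has its own shift: at B3LYP-D3(BJ)/def2-SVP in the gas phase, free energy (low modes after Grimme, 1 atm) in place of electronic energy raises the barrier, counted from the separated molecules, by 14.3 kcal/mol. Then the standard state changes, and the harmonic figure becomes a barrier that comes to 30.1 kcal/mol above the separated molecules, in free energy (harmonic, 1 M) at ωB97M-V/def2-TZVP//B3LYP-D3(BJ)/def2-SVP in the gas phase. The Grimme figure becomes a barrier that comes to 31.2 kcal/mol above the separated molecules, in free energy (low modes after Grimme, 1 M) at ωB97M-V/def2-TZVP//B3LYP-D3(BJ)/def2-SVP in the gas phase.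

Now keep the geometries and swap the level. The barrier in electronic energy above the separated molecules in the gas phase, always with the saddle point and the minima on both sides as optimised at B3LYP-D3(BJ)/def2-SVP, comes to 12.9 kcal/mol at B3LYP-D3(BJ)/def2-SVP, 22.4 kcal/mol at B3LYP/6-31G(d), 12.4 kcal/mol at B3LYP-D3(BJ)/6-31G(d), 16.0 kcal/mol at B3LYP-D3(BJ)/def2-TZVP and 18.8 kcal/mol at ωB97M-V/def2-TZVP. Each of three entries also has a shift to note. For the first, with B3LYP-D3(BJ)/def2-SVP as the reference, B3LYP/6-31G(d)//B3LYP-D3(BJ)/def2-SVP gives a barrier, counted from the separated molecules, that is 9.5 kcal/mol higher, in electronic energy in the gas phase. For the second, with B3LYP-D3(BJ)/def2-SVP as the reference, B3LYP-D3(BJ)/6-31G(d)//B3LYP-D3(BJ)/def2-SVP moves the barrier, counted from the separated molecules, by no more than 0.5 kcal/mol, in electronic energy in the gas phase: the two values count as about the same. For the third, with B3LYP-D3(BJ)/def2-SVP as the reference, B3LYP-D3(BJ)/def2-TZVP//B3LYP-D3(BJ)/def2-SVP gives a barrier, counted from the separated molecules, that is 3.1 kcal/mol higher, in electronic energy in the gas phase.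

Where does the step lead? The path ends with a -62.6 kcal/mol reaction energy between the minima at the two ends of the path, in electronic energy at ωB97M-V/def2-TZVP//B3LYP-D3(BJ)/def2-SVP in the gas phase. The geometry's level shows a -63.2 kcal/mol reaction energy between the minima at the two ends of the path, in electronic energy at B3LYP-D3(BJ)/def2-SVP in the gas phase. The two sides give a -67.0 kcal/mol reaction energy between the separate, relaxed molecules of the two sides, in electronic energy at ωB97M-V/def2-TZVP//B3LYP-D3(BJ)/def2-SVP in the gas phase. As for where the step lands, the blind forecast of -45.0 kcal/mol for the reaction energy in electronic energy between the separate, relaxed molecules of the two sides at ωB97M-V/def2-TZVP//B3LYP-D3(BJ)/def2-SVP in the gas phase proved 22.0 kcal/mol too high.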